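Which bonds change in this step, and between which atoms?

Start with the groups on the reacting atoms in `COC(OC)[C:2](C)=[CH2:4].C[C:8](=[O:7])[O:3][OH:10]>>COC(OC)[C@:2]1(C)[CH2:4][O:10]1.C[C:8]([OH:7])=[O:3]`: C2 carries a methyl group and a carbon with two methoxy groups, and C4 is a methylene end, joined to C2 by the double bond. The step drawn here, read from left to right, is an epoxidation of an alkene by a peracid (the Prilezhaev reaction).

On the left stand two molecules. The alkene is one of them. The other is peracetic acid, in which C8 bears a methyl group, a double bond to O7 and a single bond to O3; O3 is joined to O10, and O10 carries H10. On the right stand two molecules as well. One is an epoxide, with a three-membered ring. The other is acetic acid.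

C4-O10 and C2-O10 are new bonds, and they close the ring on O10. O10-O3 breaks. H10 passes from O10 to O7: O10-H10 breaks and H10-O7 forms. C4-C2 drops to a single bond. Inside the acid, O3-C8 rises to a double bond and C8-O7 drops to a single bond.

One set of geometries, optimised at B3LYP-D3(BJ)/def2-SVP, serves both levels; a reaction energy is the difference between the separate, relaxed molecules of the two sides; electronic energies in the gas phase are used throughout. For this step the calculation gives a reaction energy of -49.3 kcal/mol at B3LYP-D3(BJ)/def2-SVP and of -50.5 kcal/mol at ωB97M-V/def2-TZVP, a shift of -1.2 kcal/mol. Among the 503 steps counted for this class, the shift has a median of -2.0 kcal/mol, eight of ten from -2.8 kcal/mol to -1.4 kcal/mol; among those counted, this step lies over that span. With a further step of this class in hand, the reaction energy at ωB97M-V/def2-TZVP is estimated as the one at B3LYP-D3(BJ)/def2-SVP less 2.0 kcal/mol, give or take 0.8 kcal/mol, that span's farthest reach from its median; such a margin covers the move from one level to the other and says nothing of the error left at the second. On this step: -49.3 kcal/mol less 2.0 kcal/mol gives -51.3 kcal/mol; at ωB97M-V/def2-TZVP the calculation gives -50.5 kcal/mol; the two values lie 0.8 kcal/mol apart, inside the margin; a step beyond the span's end nearer the median can still lie inside the margin, which is the span's longer side.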